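`CC(C)/[CH:7]=[S+:6]/[O-:2].Fc1ccc([C:9]#[CH:5])cc1`

What is the barrier of the step below, and how does its value depend on the kind of energy and on the starting point of the count? In the first molecule, C7 carries an isopropyl group and one hydrogen and is double-bonded to S6. S6 bears the formal positive charge and is joined to O2, which bears the negative one. In the second molecule, C9 of the triple bond carries a phenyl ring with fluorine in the para position, and C5 carries a hydrogen. The reaction as drawn is `CC(C)/[CH:7]=[S+:6]/[O-:2].Fc1ccc([C:9]#[CH:5])cc1>>CC(C)[C@H:7]1[S:6][O:2][C:9](c2ccc(F)cc2)=[CH:5]1`. The step drawn here, read from left to right, is a 1,3-dipolar cycloaddition of a sulfine (a thiocarbonyl oxide) to an alkyne. C7-C5 and O2-C9 form, C7-S6 drops to a single bond, and C5-C9 ends as the double bond of a five-membered ring made of C7, S6, O2, C9 and C5.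

The forecaster reasoned that the sulfine would be a weak dipole with a poorly activated carbon end. It reasoned that an alkyne would be a slower partner than an alkene, because in-plane distortion should cost more. The forecaster judged that the electronic barrier should lie above that of typical nitrone additions and below that of a non-polar ring closure. For the energy of the whole step, a weak carbon-sulfur pi bond and one alkyne pi bond would be traded for two sigma bonds, one of them a strong carbon-oxygen bond. The loss of the dipole's charge separation and of the alkyne's linear conjugation should temper that gain, and the step should still run downhill.

For the numbers, the level is ωB97M-V/def2-TZVP//B3LYP-D3(BJ)/def2-SVP in the gas phase and the energies are given in electronic energy, unless something else is named; a barrier is counted from the separated molecules. The calculation arrives at a barrier in electronic energy above the separated molecules at ωB97M-V/def2-TZVP//B3LYP-D3(BJ)/def2-SVP in the gas phase that comes to 21.2 kcal/mol. The blind forecast of 21.0 kcal/mol for the barrier in electronic energy above the separated molecules at ωB97M-V/def2-TZVP//B3LYP-D3(BJ)/def2-SVP in the gas phase came out 0.2 kcal/mol too low, which counts as a hit.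

Now the kinds of energy. Zero-point energy brings a barrier in electronic energy with zero-point energy above the separated molecules at ωB97M-V/def2-TZVP//B3LYP-D3(BJ)/def2-SVP in the gas phase that comes to 21.9 kcal/mol. Enthalpy yields a barrier in enthalpy above the separated molecules at ωB97M-V/def2-TZVP//B3LYP-D3(BJ)/def2-SVP in the gas phase that comes to 21.7 kcal/mol. Harmonic free energy gives a barrier in free energy (harmonic, 1 atm) above the separated molecules at ωB97M-V/def2-TZVP//B3LYP-D3(BJ)/def2-SVP in the gas phase that comes to 32.8 kcal/mol. The treatment of low modes after Grimme places the entropy of each vibration between that of a harmonic oscillator and that of a free rotor, closer to the rotor the softer the vibration, while zero-point energy and enthalpy stay harmonic. This treatment leads to a barrier in free energy (low modes after Grimme, 1 atm) above the separated molecules at ωB97M-V/def2-TZVP//B3LYP-D3(BJ)/def2-SVP in the gas phase that comes to 34.8 kcal/mol. The other standard state comes last, and for harmonic modes it brings a barrier in free energy (harmonic, 1 M) above the separated molecules at ωB97M-V/def2-TZVP//B3LYP-D3(BJ)/def2-SVP in the gas phase that comes to 30.9 kcal/mol. With the low modes treated after Grimme, the same standard state gives a barrier in free energy (low modes after Grimme, 1 M) above the separated molecules at ωB97M-V/def2-TZVP//B3LYP-D3(BJ)/def2-SVP in the gas phase that comes to 32.9 kcal/mol.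

The count can also start from the complex of the two partners. From this zero the calculation places a barrier in electronic energy above the complex of the two partners at ωB97M-V/def2-TZVP//B3LYP-D3(BJ)/def2-SVP in the gas phase that comes to 26.4 kcal/mol. For free energy the same zero has a barrier in free energy (harmonic, 1 M) above the complex of the two partners at ωB97M-V/def2-TZVP//B3LYP-D3(BJ)/def2-SVP in the gas phase that comes to 28.0 kcal/mol. The distance between the two zeros can be stated as well. Counted from the complex of the two partners the barrier in electronic energy at B3LYP-D3(BJ)/def2-SVP in the gas phase is 8.4 kcal/mol higher than counted from the separated molecules. One caution: in a basis of this size each partner borrows the other's basis functions once the two are close, which lowers the complex and the transition state by a few kcal/mol against the separated molecules (basis-set superposition).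

What remains is where the step leads. The step has a -54.2 kcal/mol reaction energy in electronic energy between the separate, relaxed molecules of the two sides at ωB97M-V/def2-TZVP//B3LYP-D3(BJ)/def2-SVP in the gas phase. The blind forecast of -40.0 kcal/mol for the reaction energy in electronic energy between the separate, relaxed molecules of the two sides at ωB97M-V/def2-TZVP//B3LYP-D3(BJ)/def2-SVP in the gas phase came out 14.2 kcal/mol too high. The path shows a -49.0 kcal/mol reaction energy in electronic energy between the minima at the two ends of the path at ωB97M-V/def2-TZVP//B3LYP-D3(BJ)/def2-SVP in the gas phase. Its geometries give a -58.7 kcal/mol reaction energy in electronic energy between the minima at the two ends of the path at B3LYP-D3(BJ)/def2-SVP in the gas phase.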